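Look first at what sits on the reacting atoms. In carbonic acid, `O[C:5](O)=[O:4]`, C5 carries two hydroxyl groups and a double bond to O4. In guanidine, `N[C:1](N)=[NH:2]`, C1 carries two amino groups and a double bond to N2, and N2 bears one hydrogen. Here is the step as drawn: `O[C:5](O)=[O:4].N[C:1](N)=[NH:2]>>N[C:1]1(N)[O:4][C:5](O)(O)[NH:2]1`. A carbon-nitrogen bond forms, a carbon-oxygen bond forms, a carbon-nitrogen double bond becomes a single bond and a carbon-oxygen double bond becomes a single bond: this pattern the step shares with the other members of its class, steps that start from two molecules, all from a public data set, all recomputed at one level. Membership goes by the changing bonds and by which of them share an atom, not by what else the molecules bear; the largest member has 9 non-hydrogen atoms. Which bonds change, and between which atoms? C5-N2 forms, joining the carbon of carbonic acid to the nitrogen of guanidine. O4-C1 forms, joining the oxygen of carbonic acid to the carbon of guanidine. C5-O4 drops to a single bond, and C1-N2 drops to a single bond. How many atoms take part directly? Four, and you can name them: C1, N2, C5 and O4. At the saddle point these reacting atoms form a ring of four atoms. What is new in the product, `N[C:1]1(N)[NH:2][C:5](O)(O)[O:4]1`? N2 and O4 now each link C1 to C5, and both carbons bear four single bonds. B3LYP-D3(BJ)/def2-SVP, gas phase, for energies, geometries and harmonic frequencies alike; in this class two molecules meet at the saddle point, and both barriers count from the separated molecules. Zero-point energy is what a molecule's vibrations keep at absolute zero; a barrier takes in its change from starting point to saddle point. The electronic barrier of this step, 27.7 kcal/mol, becomes 28.4 kcal/mol with zero-point energy: the correction amounts to +0.7 kcal/mol. +1.6 kcal/mol is the median correction over 46 of the class's steps, and +0.9 kcal/mol to +2.3 kcal/mol holds four in five of them; the step told here lies under that range. With only the electronic barrier of a further step in hand: add 1.6 kcal/mol, keep 0.7 kcal/mol as margin; at least four of five counted steps lay inside. Here: 29.3 kcal/mol by the sum, 28.4 kcal/mol by the calculation: 0.9 kcal/mol apart, outside the margin.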